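`C/[N:9]=[C:8](C)/[C:4](C)=[C:5](\C)N`

The ring of atoms in which the bonds change has four members, N9, C8, C4 and C5, in the reaction `C/[N:9]=[C:8](C)/[C:4](C)=[C:5](\C)N>>C[N:9]1[C:8](C)=[C:4](C)[C:5]1(C)N`. The reactant is an open chain. N9 is double-bonded to C8, C8 is singly bonded to C4, and C4 is double-bonded to C5, so the two double bonds are linked through C8-C4. Four methyl groups are attached, one each on N9, C8, C4 and C5, and C5 also carries the amino group. Neither structure has a formal charge. The drawn product holds the same atoms, now closed into a four-membered ring, and its one double bond joins C8 and C4.

Setting the two drawings side by side gives the list of changes. C5-N9 forms, and it is the one new bond. C4-C5 drops to a single bond. C8-C4 rises to a double bond. C8-N9 drops to a single bond. The methyl groups and the amino group stay on their atoms, and no hydrogen moves. C5 goes from three neighbours to four, and N9 from two to three. Every bond of the ring takes part.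

The drawings leave the energies and the path open. How high is the barrier to closing the ring? Where along the path does the transition state lie? How far has the new bond between C5 and N9 come there? The level is B3LYP-D3(BJ)/def2-SVP in the gas phase and the energies are given in electronic energy, unless something else is named; a barrier is counted from the minimum at the reactant end of the path. The charges are IAO charges and the bond orders are of Wiberg's kind, in the IAO basis.

What shape does the energy profile have? The path has a single stage. The height of the climb comes out as a barrier in electronic energy above the minimum at the reactant end of the path at B3LYP-D3(BJ)/def2-SVP in the gas phase that comes to 28.9 kcal/mol. Beside it stands a barrier in electronic energy above the minimum at the reactant end of the path at ωB97M-V/def2-TZVP//B3LYP-D3(BJ)/def2-SVP in the gas phase that comes to 30.4 kcal/mol.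

Following the path from the reactant end, the place to stop is the saddle point. The transition state lies at 53% of the stretch of the path in which the bonds change. There the gap between N9 and C5 is the thing to look at, along with the energy. 53% into the stretch of the path in which the bonds change, the electronic energy at B3LYP-D3(BJ)/def2-SVP in the gas phase stands at 28.9 kcal/mol above the minimum at the reactant end of the path; C5-N9 is 2.09 Å long (bond order 0.41). How far have the bond changes as a whole come at this point? Judged by how far the bond changes have come, the transition state is central. And the new bond taken alone? C5-N9 reaches half of its change at 59% of the stretch of the path in which the bonds change.

Next to look at is the close of the stretch, with the same pair of atoms and the same quantities. 100% into the stretch of the path in which the bonds change, the electronic energy at B3LYP-D3(BJ)/def2-SVP in the gas phase stands at 16.7 kcal/mol above the minimum at the reactant end of the path; C5-N9 is 1.59 Å long (bond order 0.84). At 100% of that stretch the path is not yet at its end: the energy there lies 3.4 kcal/mol above the minimum at the product end of the path. The step carries a reaction energy of 13.3 kcal/mol in electronic energy between the minima at the two ends of the path at B3LYP-D3(BJ)/def2-SVP in the gas phase.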